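What happens in this step, and how high is its barrier?

Start with the groups on the reacting atoms, as drawn in the step `C/[C:6](=[CH:2]\O)[C@@H:3](C)[CH:7]=O>>C[C@:6]1([CH:7]=O)[C@H:2](O)[C@H:3]1C`. The steps of its class are taken from two public data sets and computed anew: those in which the same pattern of bonds between the same elements forms, breaks and changes in order.

The reactant is a chain of four carbons with an enol at one end and an aldehyde at the other. C2 carries a hydroxyl group and one hydrogen, and it is double-bonded to C6. C6 carries a methyl group and is joined to C3. C3 carries a methyl group and one hydrogen, and it is also joined to C7. C7 is the carbon of the aldehyde group, and it bears that group's oxygen and one hydrogen. The aldehyde group therefore sits on the carbon next to the double bond, and a methyl group sits on each of C3 and C6.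

Now read across the arrow. Two bonds form and one breaks. C3-C7 breaks, which takes the aldehyde group off C3. C6-C7 forms, which places the aldehyde group on C6. C3-C2 forms, a new bond between the two carbons on either side of C6. C6-C2 drops to a single bond.

The reacting atoms are C2, C3, C6 and C7. At the saddle point they form a ring of four atoms.

The product is a cyclopropane, and its three-membered ring is made of C2, C3 and C6. In it, C2 bears the hydroxyl group and one hydrogen, C3 bears a methyl group and one hydrogen, and C6 bears a methyl group and the aldehyde group.

Counted from the minimum at the reactant end of the path: electronic energies, gas phase, geometries from B3LYP-D3(BJ)/def2-SVP throughout. The barrier of this step: 67.6 kcal/mol at M06-2X/def2-TZVP; 69.0 kcal/mol at ωB97M-V/def2-TZVP; the move, +1.4 kcal/mol. In its class, 256 steps computed alike, the same change comes to +0.8 kcal/mol in the median and to between -0.4 kcal/mol and +2.1 kcal/mol in eight of ten: this step lies inside that span. For a next step of this class computed alike: add the class's median to the barrier at M06-2X/def2-TZVP and allow for 1.3 kcal/mol: in eight of ten or more of these steps the sum lay that near the barrier at ωB97M-V/def2-TZVP. For this step too the sum came within the allowance: 68.4 kcal/mol, 0.6 kcal/mol from its barrier at ωB97M-V/def2-TZVP; without the median added the miss is 1.4 kcal/mol; this step is one of the 256 steps counted.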